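Which bonds change in the step `C=CC[N+:3](=[CH2:2])[O-:6].O=C(C(F)(F)F)[CH:1]=[CH2:5]>>C=CC[N:3]1[CH2:2][C@@H:1](C(=O)C(F)(F)F)[CH2:5][O:6]1`, and how high is its barrier?

Two bonds have to be made, C2-C1 and O6-C5, and no bond breaks outright. C2-N3 drops to a single bond, and C1-C5 drops to a single bond.

The structures show where these changes take place. The nitrone `C=CC[N+:3](=[CH2:2])[O-:6]` has a nitrogen, N3, with a positive formal charge. N3 is joined by a double bond to the methylene carbon C2 and by a single bond to O6, which bears the negative formal charge. An allyl group stands on N3 as its third substituent, and its double bond carries no label and appears unchanged in the product. The reacting unit of this partner is therefore the chain C2, N3, O6, and it binds through its two ends, C2 and O6.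

The other partner, `O=C(C(F)(F)F)[CH:1]=[CH2:5]`, is a vinyl ketone with a trifluoromethyl group on the carbonyl carbon. Its double bond runs from C1, which bears the carbonyl group, to the terminal methylene carbon C5.

The labels fix the direction of the addition: C2 joins C1, and O6 joins C5. The product `C=CC[N:3]1[CH2:2][C@@H:1](C(=O)C(F)(F)F)[CH2:5][O:6]1` is an isoxazolidine, a five-membered ring that runs N3, C2, C1, C5, O6 and closes through the bond from O6 to N3. N3 keeps its allyl group, C1 is a stereocentre bearing the trifluoroacetyl group, and both formal charges are gone.

C2-C1 and O6-C5 form in the same step. At the saddle point the reacting atoms form a ring of five atoms, and the transition state is exo, with the ketone's carbonyl group s-cis to the reacting C1-C5 double bond.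

Energies are electronic, at B3LYP-D3(BJ)/def2-SVP; the barrier is counted from the complex of the two partners; each number in a solvent rests on single points at the gas-phase geometries and is set against the gas phase; 0.5 kcal/mol or less counts as about the same. The calculation gives this addition a barrier of 7.3 kcal/mol in the gas phase. In acetonitrile the conductor-like model lowers the barrier by 0.4 kcal/mol and SMD lowers it by 0.7 kcal/mol: the first counts as about the same as in the gas phase. In toluene the conductor-like model lowers the barrier by 0.1 kcal/mol and SMD lowers it by 0.3 kcal/mol: both count as about the same as in the gas phase. Between the two solvents in the conductor-like model the barrier differs by 0.3 kcal/mol, which counts as about the same. Charges are IAO charges. The labelled atoms are the vinyl carbons C1 and C5, the methylene carbon C2, the nitrone nitrogen N3 and the nitrone oxygen O6; at them C2-C1 and O6-C5 form, C2-N3 and C1-C5 drop to single bonds, and N3-O6 is a single bond as drawn on both sides. At the transition state the labelled atoms bear 0.31 e less charge, signs aside, than at the reactant end of the path. Take 100 steps computed alike whose labelled atoms bear over 0.10 e less charge, signs aside, at the transition state: acetonitrile in the conductor-like model lowers the barrier in 31 of them, leaves it about the same in 36 and raises it in 33; this step is among the 36 with about the same barrier; in SMD acetonitrile lowers this step's barrier.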